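`COc1ccccc1[C:5]#[N+:1][N-:2][C:8](C)=[CH2:3]`

What does the aryl group on C5 do to the barrier when `[CH2:3]=[C:8](C)[N-:2][N+:1]#[C:5]c1ccccc1OC` and `[CH2:3]=[C:8](C)[N-:2][N+:1]#[C:5]c1cccc(F)c1` close their ring? The two molecules share the chain from C5 through N1 and N2 to C8, with a methyl group on C8 and a methylene end at C3. The step as drawn for the 2-methoxyphenyl member is `COc1ccccc1[C:5]#[N+:1][N-:2][C:8](C)=[CH2:3]>>COc1ccccc1[C:5]1=[N:1][N:2]=[C:8](C)[CH2:3]1`, and the 3-fluorophenyl member runs through the same atoms. One new bond forms, C5-C3. The product holds a five-membered ring. C5-N1 is drawn triple in the reactant and double in the product. N2-C8 rises to a double bond, and C8-C3 drops to a single bond.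

The change lies on the aryl ring. C5, an atom that gains a bond, carries that ring directly. In the 2-methoxyphenyl member a methoxy group stands on an ortho position of the ring; in the 3-fluorophenyl member a fluorine stands on a meta position. Everything else in the two molecules is identical. How high is the barrier in each member? At the transition state, how far has C5-C3 come, and what charges sit on C5 and C3? Where does each step end?

What follows is electronic energy at ωB97M-V/def2-TZVP on geometries from B3LYP-D3(BJ)/def2-SVP in the gas phase wherever nothing else is named, with each barrier counted from the reactant at its lowest located minimum. For the barrier, from the 3-fluorophenyl member to the 2-methoxyphenyl member the barrier in electronic energy above the reactant at its lowest located minimum at ωB97M-V/def2-TZVP//B3LYP-D3(BJ)/def2-SVP in the gas phase goes up by 2.2 kcal/mol, from 13.5 kcal/mol to 15.7 kcal/mol.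

Now the two transition states, side by side. Charges are IAO charges and bond orders are Wiberg bond orders in the IAO basis, at B3LYP-D3(BJ)/def2-SVP. In the calculation, the transition state is early in both members. C5 carries the aryl ring, and C3 is the methylene end that reaches it. For this new bond and its two end atoms, the two members are about the same in the share of its change in bond order that C5-C3 has made, the charge on C5 and the charge on C3, all at the transition state.

Each step ends at the closed ring. For that end point, the reaction energy in electronic energy between the reactant and the product, each at its lowest located minimum at ωB97M-V/def2-TZVP//B3LYP-D3(BJ)/def2-SVP in the gas phase for the 2-methoxyphenyl member, -50.1 kcal/mol, is higher than that for the 3-fluorophenyl member, -52.2 kcal/mol. One comparison remains, on the barrier at the level of the geometries: the barrier in electronic energy above the reactant at its lowest located minimum at B3LYP-D3(BJ)/def2-SVP in the gas phase for the 3-fluorophenyl member, 17.2 kcal/mol, is lower than that for the 2-methoxyphenyl member, 19.5 kcal/mol.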